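`COC(=O)[N-:7]/[N+:5](C)=[N:9]/C.C1[CH:4]=[CH:6]1`

A methyl ester group, bound through its carbonyl carbon, sits on N7 in `COC(=O)[N-:7]/[N+:5](C)=[N:9]/C.C1[CH:4]=[CH:6]1>>COC(=O)[N:7]1[N:5](C)[N:9](C)[C@H:4]2C[C@@H:6]12`, and one methyl group each sits on N5 and N9. As drawn, from left to right, this step is a 1,3-dipolar cycloaddition of an azimine to an alkene.

Which atoms carry the formal charges? The azimine `C/[N:9]=[N+:5](\C)[N-:7]C(=O)OC` is a chain of three nitrogens: N7, N5 and N9. As drawn, N7 bears the formal negative charge and N5, the middle atom, bears the formal positive charge. N9 carries no formal charge and is joined to N5 by a double bond. The carbonyl carbon of the ester group is the neighbour of N7, and the methoxy group stands beyond that carbon.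

What does the alkene bring? The alkene `[CH:6]1=[CH:4]C1` is cyclopropene, a ring of three carbons. C4 and C6 are its double-bonded pair. Each bears one hydrogen, and both are joined to the methylene carbon of the ring. Neither has any other substituent.

Which bonds change? N9-C4 forms and N7-C6 forms, so the two ends of the nitrogen chain become bound to the two alkene carbons. N9-N5 drops to a single bond, and C4-C6 drops to a single bond. N5-N7 is drawn single on both sides of the arrow. At the saddle point the reacting atoms form a ring of five atoms, and the transition state is endo.

What is new in the product? `COC(=O)[N:7]1[C@@H:6]2C[C@@H:4]2[N:9](C)[N:5]1C` has a new ring through N7, N5, N9, C4 and C6, and this ring shares C4-C6 with the carbon ring. No formal charge remains on the nitrogens. N7 now bears the ester group, N5 and C6; N9 bears its methyl group, N5 and C4.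

The geometries come from B3LYP-D3(BJ)/def2-SVP; the barriers, electronic energies in the gas phase, count from the complex of the two partners. From the separated molecules this step's barrier at B3LYP-D3(BJ)/def2-SVP reads -1.1 kcal/mol: the minus sign means that the saddle point lies below them; they first bind to a complex 7.0 kcal/mol below them, and from that complex the barriers here are counted. One caution: in a basis of this size each partner borrows the other's basis functions once the two are close, which lowers the complex and the transition state by a few kcal/mol against the separated molecules (basis-set superposition).

This step's barrier reads 5.9 kcal/mol at B3LYP-D3(BJ)/def2-SVP and 8.9 kcal/mol at ωB97M-V/def2-TZVP, a move by +3.0 kcal/mol. The class's own record, 186 steps computed alike: a median move of +4.7 kcal/mol, eight of ten from +2.8 kcal/mol to +6.3 kcal/mol: this step lies inside that span. Add the class's median to a barrier at B3LYP-D3(BJ)/def2-SVP: in eight of ten or more of these steps the sum lay within 1.9 kcal/mol of the barrier at ωB97M-V/def2-TZVP; on a next step of the class allow for as much. For this step the sum is 10.6 kcal/mol and the barrier at ωB97M-V/def2-TZVP 8.9 kcal/mol: 1.7 kcal/mol apart, within the allowance; without the median added the miss is 3.0 kcal/mol; this step is itself among the 186 steps counted.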